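What can I read off these two molecules, and which atoms end up joined to which?

Begin with the groups at the reacting atoms in the reaction as drawn: `O=Cc1ccc([C:5]#[N+:1][S-:9])cc1.CO[CH:2]=[CH2:7]>>CO[C@H:2]1[C:5](c2ccc(C=O)cc2)=[N:1][S:9][CH2:7]1`. C5 carries a benzene ring with an aldehyde group at its para position. C2 carries a methoxy group and one hydrogen, and C7 is a methylene end with two hydrogens.

The step drawn here, read from left to right, is a 1,3-dipolar cycloaddition of a nitrile sulfide to an alkene.

The nitrile sulfide is `O=Cc1ccc([C:5]#[N+:1][S-:9])cc1`, with a chain of three atoms, C5, N1 and S9. C5-N1 is drawn there as a triple bond, N1 has a formal positive charge and S9 has a formal negative charge. The alkene is `CO[CH:2]=[CH2:7]`, methyl vinyl ether, with its double bond between C2 and C7.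

The product is `CO[C@H:2]1[C:5](c2ccc(C=O)cc2)=[N:1][S:9][CH2:7]1`, one neutral molecule built on a five-membered ring of three carbons, one nitrogen and one sulfur. The ring atoms in sequence are C2, C5, N1, S9 and C7.

Two bonds are new on the product side. C5-C2 forms between the aryl-bearing carbon of the nitrile sulfide and the methoxy-bearing carbon of the alkene. S9-C7 forms between the sulfur and the methylene carbon. No bond between two atoms is gone outright. C2-C7 drops to a single bond, and C5-N1 drops to a double bond. The formal charges on N1 and S9 are absent from the product as drawn. C2 is a stereocentre in the product, drawn with one configuration.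

Each reaction energy is taken between the separate, relaxed molecules of the two sides; one set of geometries, optimised at B3LYP-D3(BJ)/def2-SVP, serves both levels; electronic energies in the gas phase are used throughout.

This step's reaction energy reads -31.1 kcal/mol at B3LYP/def2-SVP and -40.6 kcal/mol at B3LYP-D3(BJ)/def2-SVP; the shift is -9.5 kcal/mol.

For this class (792 counted steps), the same change of level shifts the reaction energy by -10.1 kcal/mol in the median, by -11.9 kcal/mol to -8.1 kcal/mol in eight of ten; this step is among those counted and lies inside that span.

As to a further step of the class, the reaction energy at B3LYP-D3(BJ)/def2-SVP is estimated as the one at B3LYP/def2-SVP less 10.1 kcal/mol, with a margin of 2.0 kcal/mol (how far that span reaches from its median); the margin is on the shift between the two levels alone, not on how accurate either level is.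

On this step: -31.1 kcal/mol less 10.1 kcal/mol gives -41.2 kcal/mol, against -40.6 kcal/mol at B3LYP-D3(BJ)/def2-SVP, 0.6 kcal/mol away, inside the margin. This step's reaction energy is better taken from ωB97M-V/def2-TZVP, which on the same geometries gives -48.8 kcal/mol.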